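Start with what sits on the reacting atoms in this step: `CO[C:5]1(OC)[O:9][O:4][O:2][CH2:3]1>>[O+:2]([O-:4])=[CH2:3].CO[C:5](OC)=[O:9]`. What does C5 carry? Two methoxy groups, and they stay on it on both sides of the arrow. C5 has no hydrogen: its four neighbours are the two methoxy oxygens, the ring oxygen O9 and the ring carbon C3. And what does C3 carry? Two hydrogens, which makes it a methylene carbon, and its other two neighbours are C5 and the ring oxygen O2. Next to O2 stands O4, and next to O4 stands O9, so three ring oxygens lie in a row between the two carbons.

As drawn, from left to right, this step is a cycloreversion of a primary ozonide to a carbonyl oxide and a carbonyl compound.

Now take the molecules one at a time. The reactant, `CO[C:5]1(OC)[O:9][O:4][O:2][CH2:3]1`, has a ring of five atoms: two carbons and three oxygens. Which bonds break? There are two, C3-C5 and O4-O9, and they lie across the ring from each other. Cut both and the ring falls into two pieces, a fragment of three atoms and a fragment of two. Does any new bond form between atoms that were apart? No: each atom keeps only neighbours it already had. What changes for the bonds that stay? C3-O2 rises to a double bond. O9-C5 rises to a double bond as well.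

What do you get on the right of the arrow? One product is `[O+:2]([O-:4])=[CH2:3]`, the carbonyl oxide. Its methylene carbon C3 is now doubly bonded to O2, and O2 is still bonded to O4. As drawn, O2 bears a formal positive charge and O4 a formal negative one. The other product is `CO[C:5](OC)=[O:9]`, the carbonyl compound, dimethyl carbonate. There C5 holds its two methoxy groups and O9 has become the carbonyl oxygen, with no formal charge anywhere in the molecule. Where has each ring atom gone? C3, O2 and O4 end up in the carbonyl oxide, C5 and O9 in the carbonate.

Counted from the minimum at the reactant end of the path, the energies are electronic, at B3LYP-D3(BJ)/def2-SVP in the gas phase; how far a bond has come is measured by the share made of its change in Wiberg bond order from end to end of the path. This step's barrier is 12.5 kcal/mol and its reaction energy -33.3 kcal/mol. The saddle point has C3-C5 at 1.70 Å (bond order 0.69) and O4-O9 at 1.94 Å (bond order 0.46). The 32 steps of its class, computed alike, have a median of 54% for how far the two breaking bonds have come at the saddle point, and eight of ten lie between 53% and 58%; here it is 38% on the mean: this step lies under the lower end of that span. Halved at the median of their reaction energies, -10.1 kcal/mol, these steps show a median of 54% at the saddle points of the more downhill half and of 56% in the other half: in this class the bonds have come less far at the saddle points of the more downhill steps; this step is of the more downhill half. Its class beside two others computed alike, in the order of their median reaction energies; each gives that median and the median of how far the bonds have come at the saddle points: a 1,3-dipolar cycloaddition of a nitrile ylide to an alkene, 166 steps: -61.9 kcal/mol, 23%; this step's class, 32 steps: -10.1 kcal/mol, 54%; an ester pyrolysis (syn elimination of an acid from a carboxylic or carbonic ester), 54 steps: +9.6 kcal/mol, 53%. In 0 of every 100 steps of this step's class the bond that stands in C3-C5's place is further along at the saddle point than the one in O4-O9's, in 91 the other way round; in 9 the two are level or no call can be made; in this step O4-O9 is the further along. At the more reliable ωB97M-V/def2-TZVP the median reaction energy for the 1,3-dipolar cycloaddition of a nitrile ylide to an alkene would be about -70 kcal/mol in place of -61.9 kcal/mol.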